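`Br[C:7]([CH:6]=[CH2:3])=[CH2:9].C1CC1[CH:4]=[O:2]`

Two new bonds have to be made, C9-C4 and C3-O2, between the diene `[CH2:3]=[CH:6][C:7](=[CH2:9])Br` and an aldehyde. C4-O2 drops to a single bond, C9-C7 and C6-C3 each drop to a single bond, and C7-C6 rises to a double bond. C3 and C9 are the two ends of the diene: C3 takes the oxygen O2, and C9 takes the carbonyl carbon C4. The atoms C3, C6, C7, C9, C4 and O2 end up in one six-membered ring, and the bromine stays on C7.

The two reactions differ in one group. The aldehyde `[O:2]=[CH:4]C1CC1` carries a cyclopropyl group on C4, and the aldehyde `CC(C)[CH:4]=[O:2]` carries an isopropyl group on C4. The varied group thus stands directly on an atom that gains a bond, at the carbon end of C9-C4, and next to O2. How high is the barrier with each group? Does C9-C4, at the carbon that bears the group, come as far at the transition state with cyclopropyl as with isopropyl, and what of C3-O2, one atom further off? Where does each reaction end?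

For all the energies that come next, unless something else is named, an energy here is an electronic energy at ωB97M-V/def2-TZVP on geometries from B3LYP-D3(BJ)/def2-SVP in the gas phase, and a barrier is counted from the separated molecules. In the calculation, from the cyclopropyl member to the isopropyl member the barrier in electronic energy above the separated molecules at ωB97M-V/def2-TZVP//B3LYP-D3(BJ)/def2-SVP in the gas phase goes down by 2.1 kcal/mol, from 28.7 kcal/mol to 26.6 kcal/mol.

For the progress of the bonds, by bond order is meant the Wiberg bond order in the IAO basis, at B3LYP-D3(BJ)/def2-SVP. In each member the reacting atoms form a ring of six atoms at the transition state, and its shape is exo. The transition state is central in both members. The bond to inspect is C9-C4, then C3-O2, then the balance between them. On these bonds, the two members are about the same in the mean share of their change in bond order that the two forming bonds have made, the share of its change in bond order that C9-C4 has made, the share of its change in bond order that C3-O2 has made and the synchronicity, all at the transition state.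

The remaining question concerns the products, `BrC1=CCO[C@@H](C2CC2)C1` and `CC(C)[C@H]1CC(Br)=CCO1`. For the step as a whole, the reaction energy in electronic energy between the separate, relaxed molecules of the two sides at ωB97M-V/def2-TZVP//B3LYP-D3(BJ)/def2-SVP in the gas phase for the isopropyl member, -28.5 kcal/mol, is lower than that for the cyclopropyl member, -25.8 kcal/mol. Read at the level of the geometries themselves, the barrier in electronic energy above the separated molecules at B3LYP-D3(BJ)/def2-SVP in the gas phase for the cyclopropyl member, 23.9 kcal/mol, is higher than that for the isopropyl member, 21.4 kcal/mol.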